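A: In `c1ccc(c2[nH]c(C[N:5]([C@@H]3c4ncccc4CCC3)C)nc12)CN.[CH3:4][Br:6]>>c1(C[N+:5]([CH3:4])(C)[C@H]2CCCc3c2nccc3)nc2c(c(ccc2)CN)[nH]1.[Br-:6]` two bonds change: N5-C4 forms and C4-Br6 breaks. In kind, the step is a substitution of halide by a tertiary amine.

B: What sits on the reacting atoms?

A: C4 carries three hydrogens and Br6. N5 carries three carbon groups: a methyl group, a methylene group that links it to the fused bicyclic ring with two ring nitrogens, and a ring carbon of the saturated six-membered ring fused to the pyridine ring. That ring carbon is a stereocentre.

B: The substrate holds other nitrogens. Which one reacts in the drawing?

A: N5 alone. In the product it bears four carbon groups and a positive charge, and Br6 stands apart as bromide. The drawing changes no other bond of the substrate.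

B: What are the two bond lengths in the stable species on either side?

A: The computation returns C4-Br6 of length 1.95 Å at the path's start, and an N5-C4 distance of 1.50 Å at the path's product end.

B: And how long are they at the saddle point? Does Br6 stand opposite N5 across C4?

A: The optimised structure has N5-C4 measuring 1.96 Å and C4-Br6 at 2.52 Å at the saddle point, with N5-C4-Br6 at 179° at the saddle point.

B: GFN2-xTB supplied charges and Wiberg bond orders. On that count, how far has each bond changed at the transition state?

A: Computed, the two bonds come out with N5-C4 with a bond order of 0.40 at the transition state and C4-Br6 with a bond order of 0.52.

B: Which partner gives electrons, and which one takes them?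

A: The substrate has given up charge at the transition state, and the bromomethane has taken up charge at the saddle point.

B: How high is the step, then?

A: Behind both energies and geometries stands OrbMol v2, a neural network potential. Barriers count from the isolated molecules, in gas-phase electronic energy, save where noted. The climb for this step comes out as a 20.6 kcal/mol barrier. The path was followed from one initial conformer. The potential was fitted to ωB97M-V/def2-TZVPD.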